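Look at what sits on the reacting atoms in `C/[N:9]=[C:4](\C1CC1)[CH-:6][N+:2]#[C:7]c1cccc(F)c1>>C[n:9]1[c:4](C2CC2)[cH:6][n:2][c:7]1-c1cccc(F)c1`: a methyl group on N9, a cyclopropyl group on C4, one hydrogen on C6 and a fluorophenyl ring on C7. On the left N2 carries the plus charge and C6 the minus charge, and the chain runs N9, C4, C6, N2, C7 with its two ends apart. On the right those five atoms make up a five-membered ring with no formal charges. As drawn, from left to right, this step is a ring closure of a C-imidoyl nitrile ylide to an imidazole. C7-N9 is the one new bond, and N9 keeps its methyl group in the ring. C4-N9 drops to a single bond, N2-C7 drops from a triple to a double bond, and C6-C4 rises to a double bond.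

How high is the barrier to that closure, and how much energy lies between the two ends of the path? How far does each number differ from one level to the next? The saddle point and the minima on both sides were optimised at B3LYP-D3(BJ)/def2-SVP, and every other level here is a single point on those structures.

Unless something else is named, an energy here is an electronic energy at B3LYP-D3(BJ)/def2-SVP in the gas phase and a barrier is counted from the minimum at the reactant end of the path. The closure has a barrier that comes to 1.4 kcal/mol in electronic energy above the minimum at the reactant end of the path at B3LYP-D3(BJ)/def2-SVP in the gas phase. Between its two ends the calculation has a -62.2 kcal/mol reaction energy in electronic energy between the minima at the two ends of the path at B3LYP-D3(BJ)/def2-SVP in the gas phase.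

Start with the level whose name begins the same way: the closure has a barrier that comes to 2.4 kcal/mol in electronic energy above the minimum at the reactant end of the path at B3LYP/6-31G(d)//B3LYP-D3(BJ)/def2-SVP in the gas phase. Beside that stands a -60.3 kcal/mol reaction energy in electronic energy between the minima at the two ends of the path at B3LYP/6-31G(d)//B3LYP-D3(BJ)/def2-SVP in the gas phase. Going from B3LYP-D3(BJ)/def2-SVP to B3LYP/6-31G(d)//B3LYP-D3(BJ)/def2-SVP, in electronic energy in the gas phase, moves the barrier, counted from the minimum at the reactant end of the path, by 1.0 kcal/mol: the two values count as about the same.

Next comes the other level with the basis set of the geometry, and it brings a barrier that comes to 1.0 kcal/mol in electronic energy above the minimum at the reactant end of the path at PBE0-D3(BJ)/def2-SVP//B3LYP-D3(BJ)/def2-SVP in the gas phase. For the closure as a whole it has a -69.6 kcal/mol reaction energy in electronic energy between the minima at the two ends of the path at PBE0-D3(BJ)/def2-SVP//B3LYP-D3(BJ)/def2-SVP in the gas phase. Going from B3LYP-D3(BJ)/def2-SVP to PBE0-D3(BJ)/def2-SVP//B3LYP-D3(BJ)/def2-SVP, in electronic energy in the gas phase, moves the barrier, counted from the minimum at the reactant end of the path, by 0.4 kcal/mol: the two values count as about the same.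

Two levels share one basis set, and the first of them brings a barrier that comes to 1.9 kcal/mol in electronic energy above the minimum at the reactant end of the path at M06-2X/6-311+G(d,p)//B3LYP-D3(BJ)/def2-SVP in the gas phase. Beside it stands a -67.9 kcal/mol reaction energy in electronic energy between the minima at the two ends of the path at M06-2X/6-311+G(d,p)//B3LYP-D3(BJ)/def2-SVP in the gas phase. Going from B3LYP-D3(BJ)/def2-SVP to M06-2X/6-311+G(d,p)//B3LYP-D3(BJ)/def2-SVP, in electronic energy in the gas phase, moves the barrier, counted from the minimum at the reactant end of the path, by 0.5 kcal/mol: the two values count as about the same. The second of that pair brings a barrier that comes to 2.8 kcal/mol in electronic energy above the minimum at the reactant end of the path at ωB97X-D/6-311+G(d,p)//B3LYP-D3(BJ)/def2-SVP in the gas phase. Its closure comes with a -68.2 kcal/mol reaction energy in electronic energy between the minima at the two ends of the path at ωB97X-D/6-311+G(d,p)//B3LYP-D3(BJ)/def2-SVP in the gas phase. Going from B3LYP-D3(BJ)/def2-SVP to ωB97X-D/6-311+G(d,p)//B3LYP-D3(BJ)/def2-SVP, in electronic energy in the gas phase, raises the barrier, counted from the minimum at the reactant end of the path, by 1.4 kcal/mol.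

That leaves one level with a basis set of its own. It brings a barrier that comes to 2.6 kcal/mol in electronic energy above the minimum at the reactant end of the path at ωB97M-V/def2-TZVP//B3LYP-D3(BJ)/def2-SVP in the gas phase. Its closure comes with a -68.7 kcal/mol reaction energy in electronic energy between the minima at the two ends of the path at ωB97M-V/def2-TZVP//B3LYP-D3(BJ)/def2-SVP in the gas phase. Going from B3LYP-D3(BJ)/def2-SVP to ωB97M-V/def2-TZVP//B3LYP-D3(BJ)/def2-SVP, in electronic energy in the gas phase, raises the barrier, counted from the minimum at the reactant end of the path, by 1.2 kcal/mol.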